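What sits at the reacting atoms of `C/[CH:8]=[N+:2](/C)[O-:6].NC(=O)[CH:3]=[CH2:1]>>C[C@H:8]1[N:2](C)[O:6][C@@H:3](C(N)=O)[CH2:1]1`, and which bonds change there?

As drawn, from left to right, this step is a 1,3-dipolar cycloaddition of a nitrone to an alkene.

Start with the groups. In the nitrone `C/[CH:8]=[N+:2](/C)[O-:6]`, C8 carries a methyl group and one hydrogen and is doubly bonded to N2. N2 carries a second methyl group and a formal positive charge, and a single bond links it to O6, which bears the formal negative charge. In the alkene `NC(=O)[CH:3]=[CH2:1]`, C3 carries the carbamoyl group and one hydrogen, and C1 is the methylene end.

Two bonds form. C8-C1 forms, linking the carbon end of the nitrone to the methylene end of the alkene. O6-C3 forms, linking the nitrone oxygen to the carbon that bears the carbamoyl group. C8-N2 drops to a single bond, and C1-C3 drops to a single bond. The product `C[C@H:8]1[N:2](C)[O:6][C@@H:3](C(N)=O)[CH2:1]1` is a five-membered ring of C8, N2, O6, C3 and C1, with no formal charges, and C8 and C3 are its two stereocentres.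

A solvent model enters by single points alone, on the geometries optimised in the gas phase; one level serves throughout, B3LYP-D3(BJ)/def2-SVP, and the energies are electronic; barriers are heights above the separated molecules.

For this step a barrier of 3.0 kcal/mol in the gas phase stands beside one of 5.5 kcal/mol in a conductor-like polarizable continuum model of toluene: the change of medium shifts the barrier by +2.5 kcal/mol.

Taking the 489 counted steps of the class together, eight of ten shifts lie from +0.9 kcal/mol to +2.4 kcal/mol, around a median of +1.6 kcal/mol; this step is one of the counted; it lies above that span.

Turning to a further step of this class, the estimate of the barrier in the conductor-like model of toluene is the value in the gas phase plus 1.6 kcal/mol; the margin that goes with the estimate is 0.8 kcal/mol, the span's greatest distance from the median; that margin is on the change of medium alone.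

With this step's own numbers the rule reads 3.0 kcal/mol plus 1.6 kcal/mol, or 4.6 kcal/mol; in the conductor-like model of toluene the calculation finds 5.5 kcal/mol, so that 0.9 kcal/mol lies between the two, outside the margin; had nothing been added, 2.5 kcal/mol would lie between the two.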